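Bonds to sort out in `CN(C)[C:4](=[CH2:1])[O:5][CH2:7]/[CH:2]=[CH:9]/Cl>>CN(C)[C:4]([CH2:1][C@H:9](Cl)[CH:2]=[CH2:7])=[O:5]`: C1-C9 forms and O5-C7 breaks. That is one bond made and one broken. Four other bonds change order. C4-O5 rises to a double bond. C7-C2 rises to a double bond. C1-C4 drops to a single bond. C2-C9 drops to a single bond.

Reading the reactant, `[CH2:1]=[C:4]([O:5][CH2:7]/[CH:2]=[CH:9]/Cl)N(C)C`, atom by atom: C4 holds three things, the methylene end C1 by a double bond, the nitrogen of the dimethylamino group, and O5. O5 links on to the methylene C7, C7 links to C2, and C2 is double-bonded to C9, which carries the chlorine. The double bond at C2 is drawn trans, with C7 and the chlorine on opposite sides. So C1, C4, O5, C7, C2 and C9 make one open chain of six atoms with a double bond at each end, and the two chain ends, C1 and C9, are the atoms that have to meet.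

Now the product, `[CH2:7]=[CH:2][C@@H:9](Cl)[CH2:1][C:4](=[O:5])N(C)C`. C4 is an amide carbon here, with O5 as its carbonyl oxygen and the dimethylamino nitrogen still attached. C1 stands between C4 and C9 as a methylene link. C9 carries the chlorine, a hydrogen, C1 and C2, four different substituents, so it is a stereocentre as drawn. C7, which was bound to O5, is the methylene end of a vinyl group, and C2 is the other carbon of that vinyl group. The unit C7, C2, C9 was attached through C7 to O5, and it ends up attached through C9 to C1.

At the saddle point the calculation has the reacting atoms in a ring of six atoms, a chair. How high is that passage?

Each number in a solvent rests on single points at the gas-phase geometries, in electronic energy at B3LYP-D3(BJ)/def2-SVP, and is set against the gas phase; the barrier is counted from the minimum at the reactant end of the path; up to 0.5 kcal/mol counts as about the same. The calculation gives this step a barrier of 19.3 kcal/mol in the gas phase. For acetonitrile, the conductor-like model lowers the barrier by 0.3 kcal/mol; SMD lowers it by 0.1 kcal/mol: both count as about the same as in the gas phase. For toluene, the conductor-like model lowers the barrier by 0.1 kcal/mol; SMD lowers it by 0.2 kcal/mol: both count as about the same as in the gas phase. Between the two solvents in the conductor-like model the barrier differs by 0.2 kcal/mol, which counts as about the same. The chlorine stands on C9 in both drawn structures. By charge is meant the IAO charge. The labelled atoms are, as drawn, the chain C1, C4, O5, C7, C2 and C9, and the bonds that change at them are C1-C9, O5-C7, C4-O5, C7-C2, C1-C4 and C2-C9. At the transition state the labelled atoms bear 0.13 e more charge, signs aside, than at the reactant end of the path. Take 100 steps computed alike whose labelled atoms bear over 0.10 e more charge, signs aside, at the transition state: acetonitrile in the conductor-like model lowers the barrier in 64 of them, leaves it about the same in 20 and raises it in 16; this step is among the 20 with about the same barrier; in SMD acetonitrile leaves this step's barrier about the same.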